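`C[CH:9]=[CH2:3].[H]/N=[C:2](/C)[O:4][CH:8](C)O`

C2 carries a methyl group and a doubly bound nitrogen with its hydrogen, and its remaining bond runs to O4. Across O4 stands C8, which bears a methyl group, a hydroxyl group and H8. In the alkene, C9 bears a methyl group and is doubly bound to the terminal carbon C3.

The reaction as drawn is `C[CH:9]=[CH2:3].[H]/N=[C:2](/C)[O:4][CH:8](C)O>>C[C:8](O)=[O:4].[H]/N=[C:2](/C)[CH:9](C)[CH3:3]`. C3-H8 and C9-C2 form, while H8-C8 and C2-O4 break. C8-O4 rises to a double bond and C9-C3 drops to a single bond. At the transition state the reacting atoms form a ring of six atoms: C2, O4, C8, H8, C3 and C9.

What should these structures do? From them the forecaster reasoned that C2 should be the electrophilic end, and that C9 should attack it as the more substituted alkene carbon, a reason that is probably mistaken, since the more nucleophilic carbon of propene is normally the terminal C3. It expected C9-C2 to change before H8-C8, with the hydride shift from C8 to C3 lagging to quench a cationic end at C3. That ordering should make the path run in two stages. The forecaster argued that an unactivated alkene would have to be forced onto a weak electrophile while a carbon-hydrogen bond stretches, and that the barrier should reflect this. The forecaster reasoned that the new carbonyl and carbon-carbon bonds would make the reaction exothermic, so that the transition state should sit centrally on the path.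

In the calculation, energies are given in electronic energy at B3LYP-D3(BJ)/def2-SVP in the gas phase, unless something else is named, and a barrier is counted from the complex of the two partners. Throughout, the bond orders are of Wiberg's kind, in the IAO basis and the charges are IAO charges. Watch the four bonds C3-H8, C9-C2, H8-C8 and C2-O4: at 3% of the stretch of the path in which the bonds change the electronic energy at B3LYP-D3(BJ)/def2-SVP in the gas phase is 29.9 kcal/mol above the complex of the two partners, with C3-H8 at 1.78 Å (bond order 0.07), C9-C2 at 2.42 Å (0.05), H8-C8 at 1.10 Å (0.85), C2-O4 at 1.39 Å (1.02).

Where does the transition state lie? The transition state comes at 33% of the stretch of the path in which the bonds change. The blind forecast that the transition state would be central holds: judged by how far the bond changes have come, the transition state is central.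

How high is the climb to it? The calculation gives a 59.1 kcal/mol barrier in electronic energy above the complex of the two partners at B3LYP-D3(BJ)/def2-SVP in the gas phase, beside a 69.5 kcal/mol barrier in electronic energy above the complex of the two partners at ωB97M-V/def2-TZVP//B3LYP-D3(BJ)/def2-SVP in the gas phase. On the height, the blind forecast of 42.0 kcal/mol for the barrier in electronic energy above the complex of the two partners at B3LYP-D3(BJ)/def2-SVP in the gas phase was 17.1 kcal/mol too low.

Do the bonds change together or one after the other? Along the path H8-C8 changes before C2-O4, and along the path C2-O4 lags behind C3-H8. The blind forecast that the path would run in two stages does not hold: along the path the bonds change in one stage. Concerning the sequence, the forecast that C9-C2 would change before H8-C8 along the path has the numbers leaning against it: the bond orders late on the path put H8-C8 ahead, though not by enough on every measure for a firm call.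

Now look at C2-O4 and C9-C2 once more: at 75% of the stretch of the path in which the bonds change the electronic energy at B3LYP-D3(BJ)/def2-SVP in the gas phase is 16.0 kcal/mol above the complex of the two partners, with C3-H8 at 1.09 Å (bond order 0.94), C9-C2 at 1.77 Å (0.87), H8-C8 at 1.99 Å (0.03), C2-O4 at 1.78 Å (0.33). The point at 75% of that stretch is not the path's end: its energy stands 57.0 kcal/mol above the minimum at the product end of the path. The calculation finds a reaction energy in electronic energy between the minima at the two ends of the path at B3LYP-D3(BJ)/def2-SVP in the gas phase that comes to -41.0 kcal/mol.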